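I begin with what is drawn. The reactants are `CCC` and `NOC=O`, and the labelled step is `C[CH2:7]C.NO[CH:9]=[O:6]>>C[CH:7](C)[CH:9](ON)[OH:6]`. C7 is the middle carbon of the alkane. It carries two methyl groups and the hydrogen H7. C9 is the carbonyl carbon of the other reactant. It carries one hydrogen, the doubly bonded oxygen O6, and a second oxygen that bears an amino group. The product is one molecule, `CC(C)C(O)ON`.

Which bonds change? C7-C9 forms. H7-O6 forms. C7-H7 breaks. The carbonyl bond C9-O6 drops to a single bond. The four atoms C7, H7, O6 and C9 close a ring of four at the saddle point. I commit to that picture and go on.

What would one expect without numbers? The forecaster reasoned that a strong, unpolarised bond between carbon and hydrogen should be costly to break. It argued that a four-membered arrangement would give poor overlap. The forecaster thought that the two methyl groups would stabilise C7 as it turned electron-deficient. It reasoned that the aminooxy group would make C9 more electrophilic, but that this could not remove the cost of the ring geometry. It thought that the product would recover only a small part of the climb, so it expected a very costly step. On the geometry, the forecaster pictured the light hydrogen moving early. It expected the bond from H7 to O6 to be substantially formed while the bond between the two carbons would still be long. It concluded that the bond to oxygen would be the further along of the two.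

Now the saddle point itself. How long are the three bonds there? The calculation gives C7-C9 at 2.01 Å and H7-O6 at 1.30 Å and C7-H7 at 1.40 Å at the transition state. On the new bond between the carbons: the forecast of 2.15 Å for C7-C9 was 0.14 Å too long, which counts as a hit. On the new bond to oxygen: the forecast of 1.30 Å for H7-O6 was exactly right, which counts as a hit.

Lengths alone do not tell me how far each bond has changed. I need bond orders, and I must say what kind: the bond orders are of Wiberg's kind, in the IAO basis and the charges are IAO charges, at B3LYP-D3(BJ)/def2-SVP on the data set's geometries. For the breaking bond the calculation gives a C7-H7 bond order of 0.28 at the transition state, and C7-H7 has made 70% of its change in bond order. For the two forming bonds: C7-C9 has made 46% of its change in bond order, and H7-O6 has made 35% of its change in bond order. I set the breaking bond beside each forming one: C7-H7 is further along than C7-C9 at the transition state, and C7-H7 is further along than H7-O6 at the transition state. On the two forming bonds against each other: the blind forecast that H7-O6 would be further along than C7-C9 at the transition state has the numbers leaning against it: they put C7-C9 ahead, though not by enough on every measure for a firm call. What of the carbonyl bond? The calculation gives a C9-O6 bond order of 1.16 at the transition state.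

Where does the saddle point stand between the two sides? In the calculation, on average the three forming and breaking bonds stand at 50% of their change in bond order, and this is a central transition state.

How is the charge spread over the ring of four? The calculation puts a charge of 0.36 e on H7 at the transition state and a charge of -0.64 e on O6. On the two carbons it puts a charge of -0.25 e on C7 and a charge of 0.36 e on C9.

Only now the energies. A word on convention: energies are given in electronic energy at B3LYP-D3/TZVP in the gas phase, unless something else is named, and a barrier is counted from the separate reactants, each as the data set optimised it on its own. Bond orders and charges are ours, at B3LYP-D3(BJ)/def2-SVP on the geometries of the RGD1 data set; the energies are that set's own, at B3LYP-D3/TZVP; the set assigned the saddle point to this reaction with a trained classifier, and it reports no path followed from it at a DFT level. How high is the climb? The calculation gives a barrier in electronic energy at B3LYP-D3/TZVP in the gas phase (above the separate reactants, each as the data set optimised it on its own) that comes to 77.1 kcal/mol. On that height: the blind forecast of 66.0 kcal/mol for the barrier in electronic energy at B3LYP-D3/TZVP in the gas phase (above the separate reactants, each as the data set optimised it on its own) was 11.1 kcal/mol too low. How do the two sides compare? The calculation gives a reaction energy in electronic energy at B3LYP-D3/TZVP in the gas phase (between the molecules of the two sides, each as the data set optimised it on its own) that comes to -0.7 kcal/mol. For the way back it gives a reverse barrier in electronic energy at B3LYP-D3/TZVP in the gas phase (above the product as the data set optimised it on its own) that comes to 77.8 kcal/mol. At this level the product recovers more of the climb than the small part that the forecaster expected.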